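Let us begin with what is drawn on the board: `C(Nc1nc(N)nc2[CH2:8]N(CCc21)S(=O)(C)=O)CCC.c1cccc2C([N:7](C(c12)=O)[O:6])=O>>c1(N)nc2c(CCN(S(C)(=O)=O)[CH:8]2)c(NCCCC)n1.O=C1c2c(C(=O)[N:7]1[OH:6])cccc2`. On the left stands the substrate, a pyrimidine ring fused to a six-membered ring that carries a methylsulfonyl group on its nitrogen. The pyrimidine bears a butylamino group and an amino group. C8 is the ring carbon between that nitrogen and the pyrimidine, and it carries H8. Its partner is the phthalimide oxyl, with O6 bonded to N7. On the right, the former H8 sits on O6. We read off that H8-O6 forms and C8-H8 breaks. In kind, the step is a hydrogen atom transfer to the phthalimide N-oxyl radical.

Now let us listen to a forecaster. The forecaster was shown the structures, the bonds that change, the method and what was asked, and no number. The forecaster reasoned that C8 should be activated in two ways. It expected the radical at C8 to spread into the diaminopyrimidine ring. The sulfonyl group should reduce the help expected from the lone pair of the neighbouring nitrogen. Ring constraint should hold the breaking bond aligned with the pi system. The forecaster also argued that polar charge transfer from the heteroarene to the electrophilic oxyl should lower the barrier somewhat. It thought that contacts stabilising the two partners should be partly given up at the saddle point. The forecaster concluded with one figure for the barrier. For the geometry it pictured a transition state near the middle. The forecaster expected C8-H8 to be stretched and H8-O6 to be the shorter of the two, since an oxygen-hydrogen bond should be intrinsically shorter than a carbon-hydrogen bond.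

Now we turn to the calculation: the zero is the two partners' complex, in gas-phase free energy (low modes treated after Grimme, at 298 K and 1 atm). OrbMol v2 (a neural network potential) supplied both energies and geometries. The potential was fitted to ωB97M-V/def2-TZVPD. A small network taught on like steps at the potential's target DFT level adjusted the electronic energies and left the geometries unchanged. For the step as drawn we write down an activation barrier of 17.3 kcal/mol. The blind guess of 13.0 kcal/mol for the barrier ended up 4.3 kcal/mol too low. Beside it goes a reaction energy that comes to -1.6 kcal/mol between the two end minima, the products lying together as one complex. The barrier is counted from one conformer and arrangement of the partners, and a lower one is not ruled out.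

Next, the bond that breaks. On the board we note C8-H8 at 1.09 Å in the path's first minimum and C8-H8 measuring 1.28 Å at the saddle point. The guess of 1.27 Å for C8-H8 ended up 0.01 Å too short. We also write down the nitrogen-oxygen bond of the partner, with an N7-O6 distance of 1.25 Å at the path's start, N7-O6 measuring 1.32 Å at the saddle point and N7-O6 measuring 1.36 Å at the path's end.

What of the bond that forms? Here we have H8-O6 at 0.98 Å at the path's end and H8-O6 measuring 1.29 Å at the transition state. The guess of 1.24 Å for H8-O6 proved 0.05 Å too short. The drawing leaves out a hydrogen bond from the former H8 to a sulfonyl oxygen (three bonds from C8), present at the end. Thermal terms stem from the uncorrected potential.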